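`N1([C@H](c2ccc(F)cc2)[C@]2(/C(=N/OC)[C@@H]([C@H]1c1ccc(F)cc1)CCC2)C)[C:3]([O:8][C:9](C)([CH3:6])C)=[O:4]`

On seeing the structures, the forecaster thought of the tertiary carbon C9, which should tolerate positive charge well. The step as drawn is `N1([C@H](c2ccc(F)cc2)[C@]2(/C(=N/OC)[C@@H]([C@H]1c1ccc(F)cc1)CCC2)C)[C:3]([O:8][C:9](C)([CH3:6])C)=[O:4]>>c1c(F)ccc([C@@H]2[C@@H]3/C([C@](CCC3)(C)[C@H](N2[C:3](=[O:8])[OH:4])c2ccc(F)cc2)=N\OC)c1.C[C:9](=[CH2:6])C`. This is a loss of isobutene from a tert-butyl carbamate.

In the reactant, C3 is the carbamate carbon: it is bonded to the ring nitrogen, to the carbonyl oxygen O4 and to O8, and O8 joins it to C9 of the tert-butyl group. H6 is bonded to C6, one of the three methyl carbons on C9. Three bonds are marked as changing in the drawing: O4-H6 forms, while O8-C9 and C6-H6 break. In the products the former H6 is bonded to O4, C3 carries its double bond to O8, and C6 and C9 are the doubly bonded carbons of isobutene.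

The forecaster pictured a tight ion pair at the transition state, with a tert-butyl cation-like fragment on a carbamate anion-like fragment. It argued that the nitrogen lone pair should make O4 more basic and the departing unit better stabilised. The forecaster expected the breaking of O8-C9 to be much further on than the transfer of H6. It expected O8-C9 to be stretched strongly, well beyond a normal single bond. The forecaster expected H6 near the middle of its transfer, since it judged the methyl group of the cation-like fragment a strong acid and the carbonyl oxygen a good acceptor. For the barrier, it reasoned that charge separation would remain costly in the gas phase. It argued that eliminations of this kind would need high temperatures in the gas phase. It assumed that entropy would cost almost nothing in a loose transition state with its rotors retained, so that the free energy barrier would lie close to the enthalpy barrier.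

The coordinates and energies are those of a neural network potential, OrbMol v2. The potential imitates ωB97M-V in def2-TZVPD. A small network taught on similar steps at the potential's target DFT level corrected the electronic energies. The measure is gas-phase free energy (low modes after Grimme, 298 K, 1 atm), from the minimum on the reactant side. For the loss of isobutene from this carbamate, the computation finds a barrier of 35.5 kcal/mol. The blind forecast of 36.0 kcal/mol for the barrier ended up 0.5 kcal/mol too high. For the step as a whole, the computed balance is an energy of reaction of 8.7 kcal/mol from one end of the path to the other, with the products still together as one complex. The barrier comes from a single initial conformer.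

The Wiberg bond orders were computed with GFN2-xTB. The optimised reactant has O8-C9 of length 1.47 Å in the path's first minimum and C6-H6 measuring 1.09 Å at the start of the path. The breaking carbon-oxygen bond appears as O8-C9 measuring 2.15 Å at the saddle. The guess of 2.30 Å for O8-C9 was 0.15 Å too long. The same bond carries a bond order of 0.22 for O8-C9. On the methyl side of the transfer, the computed structure has C6-H6 measuring 1.27 Å in the transition state and a bond order of 0.53 for C6-H6. Around the carbonyl carbon the calculation finds a bond order of 1.32 for C3-O4 and a bond order of 1.42 for C3-O8. For the two carbons of isobutene, the computed geometry shows a bond order of 1.36 for C9-C6.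

The receiving oxygen remains. The hydroxyl group formed on C3 has an O4-H6 separation of 0.98 Å at the path's end. The bond as it forms shows a bond order of 0.30 for O4-H6 at the saddle and O4-H6 measuring 1.37 Å at the transition state. The forecast of 1.30 Å for O4-H6 turned out 0.07 Å too short. The correction enters the electronic energy only, and the thermal terms are the potential's own.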